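`COC(=O)[C:2]1=[C:6](Oc2ccccc2)[O:3][C:7](=[O:8])[C:4]1=[O:5]`

Start with the drawing. The starting material is a five-membered ring of four carbons and one oxygen. C7 carries O8 as a carbonyl oxygen and is bonded to O3 on one side and C4 on the other. C4 carries its own carbonyl oxygen, O5, and is bonded to C2, which holds the methyl ester group. O3 is bonded to C6, which bears the phenoxy group, and C6 is double-bonded to C2. The step as drawn is `COC(=O)[C:2]1=[C:6](Oc2ccccc2)[O:3][C:7](=[O:8])[C:4]1=[O:5]>>COC(=O)[C:2]([C:6](Oc1ccccc1)=[O:3])=[C:4]=[O:5].[C-:7]#[O+:8]`.

As drawn, from left to right, this step is a loss of carbon monoxide from a furan-2,3-dione to an alpha-oxoketene.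

Two bonds break, O3-C7 and C7-C4, and C7 leaves with O8 as carbon monoxide, with C7-O8 rising to a triple bond. In what remains, O3-C6 rises to a double bond, C2-C6 drops to a single bond and C4-C2 rises to a double bond. The saddle point and the minima on both sides were optimised at B3LYP-D3(BJ)/def2-SVP, and every other level here is a single point on those geometries. How high is the barrier to this step? How far does that number differ from level to level, and what of the reaction energy?

Barriers are counted from the reactant at its lowest located minimum; unless something else is named they are given in electronic energy, in the gas phase, at B3LYP-D3(BJ)/def2-SVP. Begin with a change of basis set alone. In electronic energy in the gas phase, the change from B3LYP-D3(BJ)/def2-SVP to B3LYP-D3(BJ)/def2-TZVP//B3LYP-D3(BJ)/def2-SVP lowers the barrier, counted from the reactant at its lowest located minimum, by 2.2 kcal/mol. The next level to try is PBE0-D3(BJ)/def2-TZVP. In electronic energy in the gas phase, the change from B3LYP-D3(BJ)/def2-SVP to PBE0-D3(BJ)/def2-TZVP//B3LYP-D3(BJ)/def2-SVP raises the barrier, counted from the reactant at its lowest located minimum, by 4.5 kcal/mol. What are the barriers themselves? Keeping the structures of the saddle point and of the minima on both sides as B3LYP-D3(BJ)/def2-SVP gave them, the barrier in electronic energy above the reactant at its lowest located minimum in the gas phase is 19.6 kcal/mol at B3LYP-D3(BJ)/def2-SVP, 17.4 kcal/mol at B3LYP-D3(BJ)/def2-TZVP, 18.6 kcal/mol at M06-2X/6-311+G(d,p) and 24.1 kcal/mol at PBE0-D3(BJ)/def2-TZVP.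

Now the two ends of the step, the ring on one side and the separate oxoketene and carbon monoxide on the other. Between them the calculation has a reaction energy in electronic energy between the separate, relaxed molecules of the two sides at B3LYP-D3(BJ)/def2-SVP in the gas phase that comes to 8.4 kcal/mol. The second level assigns a reaction energy in electronic energy between the separate, relaxed molecules of the two sides at B3LYP-D3(BJ)/def2-TZVP//B3LYP-D3(BJ)/def2-SVP in the gas phase that comes to 3.0 kcal/mol. The third level assigns a reaction energy in electronic energy between the separate, relaxed molecules of the two sides at M06-2X/6-311+G(d,p)//B3LYP-D3(BJ)/def2-SVP in the gas phase that comes to 0.6 kcal/mol. The fourth level assigns a reaction energy in electronic energy between the separate, relaxed molecules of the two sides at PBE0-D3(BJ)/def2-TZVP//B3LYP-D3(BJ)/def2-SVP in the gas phase that comes to 12.7 kcal/mol.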